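`C[C:1]#[N+:3][O-:5].O=C1C=CC(=O)[CH:8]=[C:9]1F>>C[C:1]1=[N:3][O:5][C@H:8]2C(=O)C=CC(=O)[C@@:9]12F`

`C[C:1]#[N+:3][O-:5].O=C1C=CC(=O)[CH:8]=[C:9]1Cl>>C[C:1]1=[N:3][O:5][C@H:8]2C(=O)C=CC(=O)[C@@:9]12Cl`

Taken from left to right as drawn, the one reaction is a 1,3-dipolar cycloaddition of a nitrile oxide to an alkene and so is the other.

The two drawings differ at a single position: the group on C9 is fluorine in the fluoro member and chlorine in the chloro member. On the left-hand side of each reaction stand two molecules. One is the nitrile oxide: C1 bears a methyl group and is triply bonded to N3, which is bonded to O5, with a positive formal charge on N3 and a negative one on O5. The other is a six-membered ring with two carbonyl groups, in which C8 and C9 are joined by a double bond. On the right-hand side stands one molecule, in which a five-membered ring of C1, N3, O5, C8 and C9 shares the C9-C8 edge with the six-membered ring. Two bonds form, C1-C9 and O5-C8, and the formal charges on N3 and O5 are gone. C1-N3 is triple on the left and double on the right; C9-C8 is double on the left and single on the right. No pair of atoms bonded on the left stands unbonded on the right. The varied group stands on C9 on both sides: on an atom that takes a new bond, and next to C8, the other ring atom that takes one.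

Gas phase and electronic energy are common to the four reaction energies; right-hand side less left-hand side, taken between the separate, relaxed molecules of the two sides: that is either member's reaction energy; the structures of reactants and products were optimised once, at B3LYP-D3(BJ)/def2-SVP, and both levels use them; two reaction energies within 1.0 kcal/mol of each other are too close to call; otherwise the more negative one is named as the lower.

The fluoro member has a reaction energy of -30.7 kcal/mol at B3LYP-D3(BJ)/def2-SVP, the chloro member one of -31.8 kcal/mol; the two differ by 1.1 kcal/mol, with the chloro member the lower.

For the reaction energy at ωB97M-V/def2-TZVP the calculation returns -38.3 kcal/mol for the fluoro member and -38.5 kcal/mol for the chloro member, 0.2 kcal/mol from each other: no lower member is named.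

On paper, the chloro member's reaction forwards and the fluoro member's backwards add up to an exchange, whose energy is the chloro member's reaction energy less the fluoro member's.

The fluoro member's reaction energy shifts by -7.6 kcal/mol between B3LYP-D3(BJ)/def2-SVP and ωB97M-V/def2-TZVP; the chloro member's shifts by -6.7 kcal/mol: the difference goes from -1.1 kcal/mol to -0.2 kcal/mol, a change of 0.9 kcal/mol.

From 961 reactions of this class 865 pairs were formed and counted: signs aside, the median is 7.1 kcal/mol for a reaction energy's shift and 0.5 kcal/mol for a difference's change, and 1.1 kcal/mol bounds the change in eight pairs out of ten; ranking is possible at B3LYP-D3(BJ)/def2-SVP for 624 pairs: at ωB97M-V/def2-TZVP the ranking comes out the same in 542, opposite in none, too close to call in 82; that count includes this pair.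

In the case of one more pair from this class, estimate the difference at ωB97M-V/def2-TZVP by the one at B3LYP-D3(BJ)/def2-SVP; eight times out of ten the two lie within 1.1 kcal/mol; of the 624 ranked pairs the ranking survives in 542; for a single reaction energy the median shift is 7.1 kcal/mol, two times the difference's 0.5 kcal/mol or more; agreement between the two settings is counted; the accuracy of either level is a separate matter.

The rule, applied to this pair, misses by 0.9 kcal/mol, within the 1.1 kcal/mol allowed; the chloro member lies lower at B3LYP-D3(BJ)/def2-SVP, while at ωB97M-V/def2-TZVP no lower member can be named.

How often such an estimate holds was counted on some computed cases of the class; for further cases it may hold less often.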